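`c1ccccc1CC/[CH:6]=[CH:8]/[C:7](=O)c1cocc1.[S-:3]CC(=O)OC`

How close does S3 stand to C6 in the transition state, and how high is that point? I write the step down.

`c1ccccc1CC/[CH:6]=[CH:8]/[C:7](=O)c1cocc1.[S-:3]CC(=O)OC>>[C:7](/[O-])(c1cocc1)=[CH:8]\[C@@H:6](CCc1ccccc1)[S:3]CC(OC)=O`

The drawing shows a conjugate addition of a thiolate to an unsaturated carbonyl compound.

Now I read the drawing. On the left, S3 carries the negative charge. It sits on a methylene group, and that methylene carries the ester group. C6 is doubly bonded to C8, and C8 is bonded to the carbonyl carbon C7. C6 bears one hydrogen and a two-carbon chain that ends in a phenyl ring. C7 bears the furan ring and the carbonyl oxygen.

On the right, C6-S3 is a new bond. C8-C6 becomes single. C7-C8 becomes double. The oxygen on C7 becomes singly bonded and now holds the negative charge. Energies and coordinates were taken from OrbMol v2 (a neural network potential). The potential imitates ωB97M-V/def2-TZVPD. A small network trained on like steps at the potential's target DFT level corrected both geometries and energies.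

I take the geometry next. How far apart are the two reacting atoms at the transition state? The transition state has C6-S3 measuring 2.43 Å. I set the product beside it, with C6-S3 measuring 1.96 Å in the path's last minimum.

The carbon chain needs its own numbers. How far has each bond changed at the transition state? GFN2-xTB gave the Wiberg bond orders and the charges. I read C6-S3 with a bond order of 0.37 in the transition structure, C8-C6 with a bond order of 1.51 and C7-C8 with a bond order of 1.21.

Which way has charge gone between the two partners? The thioglycolate thiolate has given up electron density at the saddle point. The substrate has taken up electron density at the transition state.

I have the structure of the saddle point. Now I want its height. For the energies, values are gas-phase electronic energy, measured from the complex of the two partners. This step has a barrier that comes to 7.0 kcal/mol. The barrier starts from one conformer and arrangement of the partners, and a lower one is not ruled out.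

One question remains. Where does the step stand on the product side? I find a 4.0 kcal/mol reaction energy between the minima at either end. In one direction, forward or back, the barrier lies near the method's error. The saddle point lies below the separated partners.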